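`C1CC1[CH2:4][OH:5].CC/[CH:9]=[N:3]/C>>C1CC1[CH:4]=[O:5].CC[CH2:9][NH:3]C`

`C1COC([CH2:4][OH:5])O1.CC/[CH:9]=[N:3]/C>>C1COC([CH:4]=[O:5])O1.CC[CH2:9][NH:3]C`

The pair shown is made of two reactions of a single class: from left to right as drawn, an uncatalysed transfer of two hydrogens from an alcohol to an imine each time.

The single change between the two structures is the group on C4: a cyclopropyl ring in the cyclopropyl member, a 1,3-dioxolan-2-yl ring in the 1,3-dioxolan-2-yl member. The cyclopropyl ring consists of three carbon atoms. The 1,3-dioxolan-2-yl ring has five members, and two oxygen atoms flank its carbon bonded to C4. On the left-hand side of each reaction stand an alcohol, with the changed group, H4 and O5 on C4, and an imine, with an ethyl group on C9 and a methyl group on N3. On the right-hand side of each stand an aldehyde and a secondary amine, with a propyl and a methyl group on N3. For both members, H4-C9 and H5-N3 are new bonds of the right-hand side, and H4-C4 and O5-H5 are gone. C4-O5 rises to a double bond, and C9-N3 drops to a single bond. The changed group is bonded directly to C4 on each side: to the alcohol carbon on the left-hand side and to the aldehyde carbon on the right-hand side. C9 and N3 stand in the other molecule on both sides.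

Reactants and products keep their gas-phase structures, and the solvent model is applied to these in a single-point calculation; either member's reaction energy is a difference between the separate, relaxed molecules of the two sides: right-hand side less left-hand side; the level B3LYP-D3(BJ)/def2-SVP and electronic energy are common to the four reaction energies; a difference of 1.0 kcal/mol or less is too close to call; above that, the lower reaction energy is the more negative or less positive one.

The reaction energies in the gas phase are -7.7 kcal/mol (the cyclopropyl member) and 2.6 kcal/mol (the 1,3-dioxolan-2-yl member); the difference comes to 10.3 kcal/mol, and the lower value belongs to the cyclopropyl member.

For the reaction energy in a conductor-like polarizable continuum model of toluene the calculation returns -7.3 kcal/mol for the cyclopropyl member and 2.6 kcal/mol for the 1,3-dioxolan-2-yl member: the cyclopropyl member is lower in reaction energy by 9.9 kcal/mol.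

The difference, the 1,3-dioxolan-2-yl member's reaction energy less the cyclopropyl member's, is itself a reaction energy: that of a formal exchange, the 1,3-dioxolan-2-yl member's reaction run forwards and the cyclopropyl member's run backwards.

On going from the gas phase to the conductor-like model of toluene the reaction energy of the cyclopropyl member shifts by +0.4 kcal/mol, the one of the 1,3-dioxolan-2-yl member by 0.0 kcal/mol; that takes the difference from +10.3 kcal/mol to +9.9 kcal/mol: a change of 0.4 kcal/mol.

The count for this class covers 133 pairs built from 123 reactions: 0.3 kcal/mol is the median size of a difference's change, 0.3 kcal/mol that of a reaction energy's shift; in eight pairs out of ten the change is 0.5 kcal/mol or less; 91 pairs can be ranked in the gas phase, and in the conductor-like model of toluene the ranking is unchanged in 91, reversed in none and lost, as too close, in none; this pair was itself counted.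

Given a further pair from this class, the difference in the gas phase serves as the estimate in the conductor-like model of toluene, to within 0.5 kcal/mol eight times out of ten; in 91 of the 91 ranked pairs the lower member stays the same; in this class one reaction energy alone shifts no more than a difference changes: 0.3 kcal/mol against 0.3 kcal/mol in the median; whether the continuum model is right in itself, these counts do not say.

This pair's own difference changes by 0.4 kcal/mol between the two settings, within the rule's 0.5 kcal/mol; the ranking is the same both times: the cyclopropyl member lies lower in the gas phase and in the conductor-like model of toluene.

How often such an estimate holds was counted on some computed cases of the class; for further cases it may hold less often.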